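Two bonds are at stake in `CC(=O)[N:6]=[S@:3](c1ccccc1)[CH2:4][C:8](C)=[CH2:5]>>CC(=O)[N:6]([CH2:5][C:8](C)=[CH2:4])[S:3]c1ccccc1`: C5-N6 has to be made and C4-S3 has to be broken.

As drawn, from left to right, this step is a [2,3] rearrangement of an allyl sulfilimine to an N-allyl sulfenamide.

On the left-hand side, the sulfur atom S3 holds three groups: a phenyl group, the nitrogen N6 through a drawn double bond, and the methylene carbon C4. S3 is drawn as a stereocentre with a defined configuration. N6 has one other neighbour, the carbonyl carbon of an acetyl group. C4 is joined to C8, a carbon that bears a methyl group and is doubly bonded to C5. C5 is a terminal methylene carbon with two hydrogens. The two atoms that have to meet, N6 and C5, stand at the two ends of a chain of five atoms: N6, S3, C4, C8, C5.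

In the same step, C5-C8 drops to a single bond and C8-C4 rises to a double bond, while the link between sulfur and nitrogen is drawn double on the left and single on the right. What is new in the product is a nitrogen with three single bonds, to the acetyl carbon, to S3 and to C5. S3 now has two neighbours, N6 and the phenyl group, and carries no stereo mark. C4 has become the terminal methylene carbon of the alkene.

Geometries from B3LYP-D3(BJ)/def2-SVP; on them electronic energies in the gas phase, barriers from the reactant at its lowest located minimum. This step's barrier is 11.3 kcal/mol at B3LYP-D3(BJ)/def2-SVP and 15.3 kcal/mol at B3LYP-D3(BJ)/def2-TZVP: it moves by +4.0 kcal/mol. In its class the 70 steps computed alike have a median move of +3.6 kcal/mol; the middle eight tenths reach from +2.7 kcal/mol to +4.5 kcal/mol: this step lies inside that span. Take the barrier at B3LYP-D3(BJ)/def2-SVP of a next step computed alike and add the median of its class; the barrier at B3LYP-D3(BJ)/def2-TZVP should lie within 0.9 kcal/mol of that: it held in eight of ten or more of these steps. With nothing added this step's barriers at B3LYP-D3(BJ)/def2-SVP and at B3LYP-D3(BJ)/def2-TZVP lie 4.0 kcal/mol apart; the median puts the sum at 14.9 kcal/mol, a distance of 0.4 kcal/mol: within the allowance. The 70 steps counted include this step. This step's barrier is better taken from ωB97M-V/def2-TZVP, which on the same geometries gives 22.8 kcal/mol.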